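`CC(C)(C)/[CH:4]=[N+:6](/C)[O-:9].C1[CH:3]=[CH:2]1`

Notes to self on the nitrone plus cyclopropene step. Bonds that have to be made: C4-C3 forms and O9-C2 forms. Nothing is marked as breaking outright. As drawn, C4-N6 drops to a single bond and C3-C2 drops to a single bond. N6-O9 is drawn single on both sides, and I leave it at that.

The whole reaction with labels is `CC(C)(C)/[CH:4]=[N+:6](/C)[O-:9].C1[CH:3]=[CH:2]1>>CC(C)(C)[C@@H:4]1[N:6](C)[O:9][C@H:2]2C[C@@H:3]12`. One reactant is `CC(C)(C)/[CH:4]=[N+:6](/C)[O-:9]`: C4 carries the tert-butyl group and one hydrogen, N6 carries a methyl group and the formal positive charge, O9 carries the formal negative charge. The other reactant is `C1[CH:3]=[CH:2]1`, a three-membered ring whose double bond is C3-C2. The product is `CC(C)(C)[C@@H:4]1[N:6](C)[O:9][C@H:2]2C[C@@H:3]12`. In it the new ring runs C4, N6, O9, C2, C3, and the three-membered ring stays intact, sharing the C3-C2 edge with the new ring. At the saddle point the reacting atoms form a ring of five atoms, and its shape is endo.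

Bookkeeping on the geometries: the saddle point and the minima on both sides were optimised at B3LYP-D3(BJ)/def2-SVP in the gas phase. Every other level below is a single point on those structures.

Questions to keep open while reading on. How high is the barrier at the geometry's own level? What number does each of the other levels give for this same saddle point, and how does each shift against the first?

Convention before any energy: barriers are counted from the separated molecules; unless something else is named they are given in electronic energy, in the gas phase, at B3LYP-D3(BJ)/def2-SVP.

At the geometry's own level the calculation finds a barrier of 6.4 kcal/mol in electronic energy above the separated molecules at B3LYP-D3(BJ)/def2-SVP in the gas phase. The product side comes with a reaction energy of -52.7 kcal/mol in electronic energy between the separate, relaxed molecules of the two sides at B3LYP-D3(BJ)/def2-SVP in the gas phase.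

Next, the other levels with the same basis set. One of them yields a barrier of 5.7 kcal/mol in electronic energy above the separated molecules at PBE0-D3(BJ)/def2-SVP//B3LYP-D3(BJ)/def2-SVP in the gas phase. As for the shift, in electronic energy in the gas phase, the change from B3LYP-D3(BJ)/def2-SVP to PBE0-D3(BJ)/def2-SVP//B3LYP-D3(BJ)/def2-SVP moves the barrier, counted from the separated molecules, by 0.7 kcal/mol, which counts as about the same. The next single point has a barrier of 8.8 kcal/mol in electronic energy above the separated molecules at ωB97X-D/def2-SVP//B3LYP-D3(BJ)/def2-SVP in the gas phase. Here in electronic energy in the gas phase, the change from B3LYP-D3(BJ)/def2-SVP to ωB97X-D/def2-SVP//B3LYP-D3(BJ)/def2-SVP raises the barrier, counted from the separated molecules, by 2.4 kcal/mol.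

Now the two levels with the other basis set. What does the starting functional give there? The answer is a barrier of 10.6 kcal/mol in electronic energy above the separated molecules at B3LYP-D3(BJ)/def2-TZVP//B3LYP-D3(BJ)/def2-SVP in the gas phase. Against the geometry's own level, in electronic energy in the gas phase, the change from B3LYP-D3(BJ)/def2-SVP to B3LYP-D3(BJ)/def2-TZVP//B3LYP-D3(BJ)/def2-SVP raises the barrier, counted from the separated molecules, by 4.2 kcal/mol. Its reaction energy is worth noting beside it: a reaction energy of -45.9 kcal/mol in electronic energy between the separate, relaxed molecules of the two sides at B3LYP-D3(BJ)/def2-TZVP//B3LYP-D3(BJ)/def2-SVP in the gas phase.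

The remaining level puts the saddle point at a barrier of 11.6 kcal/mol in electronic energy above the separated molecules at M06-2X/def2-TZVP//B3LYP-D3(BJ)/def2-SVP in the gas phase. For the product side it has a reaction energy of -53.5 kcal/mol in electronic energy between the separate, relaxed molecules of the two sides at M06-2X/def2-TZVP//B3LYP-D3(BJ)/def2-SVP in the gas phase. And for the shift, in electronic energy in the gas phase, the change from B3LYP-D3(BJ)/def2-SVP to M06-2X/def2-TZVP//B3LYP-D3(BJ)/def2-SVP raises the barrier, counted from the separated molecules, by 5.2 kcal/mol.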